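`C[C:7]([CH3:1])=[CH:9][N-:6][N+:8]#[C:2]C(F)F`

The bonds to make and break are H1-C2 and H1-C1 in `C[C:7]([CH3:1])=[CH:9][N-:6][N+:8]#[C:2]C(F)F>>C[C:7](=[CH2:1])/[CH:9]=[N:6]\[N:8]=[CH:2]\C(F)F`. As drawn, from left to right, this step is a [1,6] shift of hydrogen from a methyl group, cis to the dipole on the far carbon of the vinyl group, to the nitrile carbon of an N-vinyl nitrile imine, giving an azine. This shift is one of two rival steps of this nitrile imine, and this calculation does not show it to beat the other, ring closure to a 4H-pyrazole. On the left stands the nitrile imine, an open chain with a formal minus on N6 and a formal plus on N8. A triple bond joins N8 to C2, and C2 carries a difluoromethyl group and no hydrogen. C9 bears one hydrogen and is double-bonded to C7. C7 carries two methyl groups; C1 is the carbon of one of them, with H1 among its three hydrogens. The chain from C1 to C2 runs through C7, C9, N6 and N8, six atoms counted with both ends. On the right stands the azine, also an open chain, with no formal charge on any atom. Counting atoms on each side gives one formula: the azine is an isomer of the nitrile imine. H1-C1 breaks, and C1 becomes a methylene end with two hydrogens. H1-C2 forms, and C2 bears one hydrogen. C1-C7 rises to a double bond. C7-C9 drops to a single bond. C9-N6 rises to a double bond. The link between N8 and C2, a triple bond on the left, is a double bond on the right. The class is one in which one molecule becomes another; both reaction energies are differences between the reactant and the product, each at its lowest located minimum, product side less reactant side; the geometries, the harmonic frequencies and the energies all come from one level, B3LYP-D3(BJ)/def2-SVP in the gas phase; the free energies refer to 298.15 K and to ideal gases at 1 atm each; by the entropy term is meant minus the temperature times the step's change of entropy: plus where entropy falls, minus where it rises. In electronic energy the reaction energy is -22.1 kcal/mol, in free energy -20.7 kcal/mol: this step's correction comes to +1.4 kcal/mol. The entropy term alone comes to +1.1 kcal/mol: as many molecules leave as entered, and what changes is mostly vibration; what is left of the correction, +0.3 kcal/mol, is zero-point energy and thermal enthalpy. Over 17,607 computed steps of every class in which one molecule becomes another (up to 26 non-hydrogen atoms), the corrections have their median at +0.1 kcal/mol; -1.6 kcal/mol to +3.1 kcal/mol holds four in five; a step of an unknown class can go by the rule by the count of molecules: its electronic reaction energy alone, with a margin of 3.0 kcal/mol. Within the class, over 99 counted steps, the correction has its median at +1.4 kcal/mol; +0.6 kcal/mol to +2.5 kcal/mol holds four of five; this step's own correction lies inside that range. For a further step of the class: add 1.4 kcal/mol to its electronic reaction energy to obtain the one in free energy; margin 1.1 kcal/mol, and at least four in five of the counted corrections lie that near the median; what the margin covers is the correction's spread, not the error of a reaction energy; this class's margin exceeds half of its median correction (1.1 kcal/mol against 1.4 kcal/mol): four in five counted steps are corrected the same way, by anything from +0.6 kcal/mol to +2.5 kcal/mol, so the class's rule gives the sign rather than the amount. This step by the count of molecules: -22.1 kcal/mol unchanged, against -20.7 kcal/mol from the calculation, a gap of 1.4 kcal/mol, inside the count's margin of 3.0 kcal/mol. The class's rule on this step: -22.1 kcal/mol plus 1.4 kcal/mol gives -20.7 kcal/mol, which is the computed value to the tenth; here the class's rule comes nearer.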